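How high a barrier stands between this thiolate and this double bond? The step as drawn is `c1c(ccc([N+](=O)[O-])c1)C1O[C@@H](N([C:9](/[CH:8]=[CH:1]/c2c(Cl)cccc2)=O)N=1)c1cc2c(cccc2)nc1Cl.C(C(OC)=O)[S-:7]>>[S:7](CC(=O)OC)[C@@H:1](c1ccccc1Cl)/[CH:8]=[C:9](/[O-])N1[C@H](OC(=N1)c1ccc([N+](=O)[O-])cc1)c1c(nc2c(c1)cccc2)Cl`.

As drawn, the step is a conjugate addition of a thiolate to an unsaturated carbonyl compound.

Now read the labels. In the thioglycolate thiolate, S7 carries the formal negative charge and is bonded to a methylene carbon, which in turn is bonded to the ester group. In the substrate, C1 and C8 are the two carbons of the double bond. C1 bears a hydrogen and a benzene ring with a chlorine next to the point of attachment. C8 bears a hydrogen and is bonded to C9, the carbonyl carbon. C9 is also bonded to a ring nitrogen. That ring has five atoms: two nitrogens, one oxygen and two carbons. It carries a nitrophenyl group and a chloroquinoline.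

The new bond is C1-S7. C8-C1 drops to a single bond, C9-C8 rises to a double bond, and the bond from C9 to its oxygen drops to a single bond. In the product, the formal negative charge stands on the oxygen of C9.

That leaves several open questions. How long is the new bond at the transition state? How far have the carbon framework's bonds changed there? Which partner gives up charge?

The source of the energies and structures is OrbMol v2, a neural network potential. The potential approximates ωB97M-V/def2-TZVPD. A small network trained on related steps at the potential's target DFT level corrected both geometries and energies. Throughout, the measure is gas-phase electronic energy, from the partners' complex. As the yardstick for bonds and charges, GFN2-xTB yielded both the charges and the Wiberg bond orders.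

The transition state shows C1-S7 measuring 2.24 Å at the transition state. Its bonds carry a C1-S7 bond order of 0.50, a C8-C1 bond order of 1.36 and a C9-C8 bond order of 1.25. Set beside that picture, the product has a C1-S7 length of 1.92 Å at the product end of the path.

On the matter of electrons, the thioglycolate thiolate has given up electron density at the saddle point, and the substrate has taken up electron density at the saddle point.

So how large is the barrier? The calculation gives a barrier that comes to 6.1 kcal/mol. The start is one located arrangement of the partners, in one conformer, which need not be the lowest.

And where does the product lie? The step comes out with a reaction energy of 4.0 kcal/mol, between the two end minima. In one direction, forward or back, the barrier is near the error of the method. The saddle point lies below the separated partners.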